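Which bonds change in this step, and how high is its barrier?

Begin with the groups on the reacting atoms in the step as drawn: `C[S@:1](=[O:7])[CH2:2]/[CH:8]=[CH:4]/c1cc(F)cc(F)c1>>C[S:1][O:7][C@H:4](c1cc(F)cc(F)c1)[CH:8]=[CH2:2]`. S1 bears a methyl group and a double bond to O7, and its remaining bond goes to the methylene carbon C2. C8 bears one hydrogen and stands between C2 and C4. C4 bears one hydrogen and a benzene ring with two fluorine atoms, each meta to the ring carbon joined to C4. The double bond of the chain lies between C8 and C4, right beside that ring, and S1 is a stereocentre in the reactant.

The step drawn here, read from left to right, is a [2,3]-sigmatropic rearrangement of an allylic sulfoxide or selenoxide (the Mislow-Evans type).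

Now take the changes one bond at a time. C2-S1 breaks, so the carbon chain parts from sulfur. O7 stays on S1, and S1-O7 drops to a single bond. C4-C8 drops to a single bond, and C8-C2 rises to a double bond. At the saddle point, S1, O7, C4, C8 and C2 form a ring of five atoms. What is new in the product, `[CH2:2]=[CH:8][C@H:4]([O:7][S:1]C)c1cc(F)cc(F)c1`, is the C4-O7 bond. C4 now bears O7, the fluorinated ring, one hydrogen and C8, and it is now the stereocentre. C2 is now a terminal methylene carbon, and sulfur bears the methyl group and O7.

Barriers from the reactant at its lowest located minimum, in electronic energy, in the gas phase, on geometries optimised at B3LYP-D3(BJ)/def2-SVP.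

The barrier of this step: 13.5 kcal/mol at B3LYP/def2-SVP; 12.3 kcal/mol at B3LYP-D3(BJ)/def2-SVP; the move, -1.2 kcal/mol.

Among the 63 steps of its class computed alike the median move is -0.8 kcal/mol; between -1.4 kcal/mol and 0.0 kcal/mol lie eight of ten: this step lies inside that span.

In eight of ten or more of these steps the class's median, added to the barrier at B3LYP/def2-SVP, gave the barrier at B3LYP-D3(BJ)/def2-SVP to within 0.8 kcal/mol: on a next step of the class computed alike allow for that much.

This step's own sum, 12.7 kcal/mol, misses its barrier at B3LYP-D3(BJ)/def2-SVP by 0.4 kcal/mol: within the allowance; taken as it is, the barrier at B3LYP/def2-SVP misses that at B3LYP-D3(BJ)/def2-SVP by 1.2 kcal/mol; this step is itself among the 63 steps counted. On the same geometries the more reliable ωB97M-V/def2-TZVP gives this step a barrier of 25.3 kcal/mol.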